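What happens to the atoms in this step, and how far does its barrier move between two kinds of calculation?

Let us take it patiently, starting with the groups around the reacting carbons in the reaction as drawn: `FC(F)(F)O[CH2:2][C:9][Cl:6]>>FC(F)(F)O/[CH:2]=[CH:9]\[Cl:6]`.

The step drawn here, read from left to right, is a 1,2-shift of hydrogen in a singlet carbene.

The reactant is `FC(F)(F)O[CH2:2][C:9][Cl:6]`, and the reacting carbons are C2 and C9, joined by a single bond as drawn. On C2 sit a trifluoromethoxy group, bound through its oxygen, and two hydrogens. On C9 sits the chlorine Cl6. Now count the bonds at each of these carbons. C2 has four: to the oxygen, to C9 and to its two hydrogens. C9 has two, to C2 and to Cl6, and carries no hydrogen. The carbon that bears the three fluorines stands two bonds from C2, with the oxygen between them, and none of its bonds appears among those that change. Neither side of the reaction has a ring, and no formal charge is drawn on any atom.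

Read the labels with care here. H2 is our name for one of the pair of hydrogens on C2; the other remains on C2. The H2-C2 bond breaks, and in the same step the H2-C9 bond forms. C2-C9 rises to a double bond. In the product, `FC(F)(F)O/[CH:2]=[CH:9]\[Cl:6]`, C2 now bears the oxygen and one hydrogen, and C9 bears Cl6 and the former H2.

Both barriers are electronic energies in the gas phase, counted from the reactant at its lowest located minimum, on geometries from B3LYP-D3(BJ)/def2-SVP.

This step's barrier is 9.2 kcal/mol at B3LYP/def2-SVP and 9.3 kcal/mol at B3LYP-D3(BJ)/def2-SVP: it moves by +0.1 kcal/mol.

Eight of ten of the 117 steps of its class computed alike show a move between 0.0 kcal/mol and +1.3 kcal/mol, with a median of +0.3 kcal/mol: this step lies inside that span.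

Between B3LYP/def2-SVP and B3LYP-D3(BJ)/def2-SVP the class's median move is small, +0.3 kcal/mol: on a next step of this class computed alike it is the allowance that counts: 1.0 kcal/mol around the barrier at B3LYP/def2-SVP with the median added, as in eight of ten or more of these steps.

On this step itself 9.2 kcal/mol with the median added gives 9.5 kcal/mol, 0.2 kcal/mol from the 9.3 kcal/mol at B3LYP-D3(BJ)/def2-SVP: within that allowance; without the median added the miss is 0.1 kcal/mol; this step is itself among the 117 steps counted.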